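Can you walk me through this step, from the drawing to the energies?

Gladly, and the drawing comes first: `c1cc[c:8]([O:1][C:9](c2ccoc2)=[S:4])cc1>>c1cc[c:8]([S:4][C:9](c2ccoc2)=[O:1])cc1`. Look at the left side. C9 carries three groups: a furan ring, S4 through a double bond and O1 through a single bond. O1 in turn is bonded to C8, a carbon of the phenyl ring. So the phenyl ring sits on oxygen, and sulfur stands at the end of its double bond to C9. Now the right side. C9 carries the furan ring here too, but O1 is the atom doubly bonded to it and S4 the singly bonded one, and C8 of the phenyl ring is bonded to S4.

As drawn, from left to right, this step is a 1,3 shift of an aryl group from oxygen to sulfur in O-aryl thiono compounds.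

Comparing the two sides, you can name the changes. C8-S4 forms and C8-O1 breaks. O1-C9 rises to a double bond, and C9-S4 drops to a single bond. Both rings are drawn alike on the two sides, and the bond from C9 to the furan ring is drawn alike too. The drawing stops there: it gives neither heights nor places along the way, so those are what we go looking for in the calculation.

Two conventions are needed for that. Energies are given in electronic energy at B3LYP-D3(BJ)/def2-SVP in the gas phase and a barrier is counted from the minimum at the reactant end of the path, unless something else is named. For the bonds, by bond order is meant the Wiberg bond order in the IAO basis.

Let us walk the path. Keep your eye on C8 and its distances to S4 and O1: at 2% of the stretch of the path in which the bonds change, the electronic energy at B3LYP-D3(BJ)/def2-SVP in the gas phase is 17.2 kcal/mol above the minimum at the reactant end of the path, with C8-S4 at 2.59 Å (bond order 0.06), C8-O1 at 1.46 Å (0.90).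

Where does the transition state lie? The transition state comes at 49% of the stretch of the path in which the bonds change.

And how far have the two changing bonds, C8-S4 and C8-O1, moved in bond order at that place? At the transition state the two forming and breaking bonds stand, on average, at 54% of their change in bond order; under 40% counts as early and over 60% as late, so it is central; the per cent of the stretch measures something else, the place on the way.

How high does it stand? The calculation finds a barrier that comes to 42.5 kcal/mol above the minimum at the reactant end of the path, in electronic energy at B3LYP-D3(BJ)/def2-SVP in the gas phase. Beside it stands a barrier that comes to 44.0 kcal/mol above the minimum at the reactant end of the path, in electronic energy at ωB97M-V/def2-TZVP//B3LYP-D3(BJ)/def2-SVP in the gas phase. The path has a single stage.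

Next, back to C8, S4 and O1: at 96% of the stretch of the path in which the bonds change, the electronic energy at B3LYP-D3(BJ)/def2-SVP in the gas phase is 16.6 kcal/mol above the minimum at the reactant end of the path, with C8-S4 at 1.98 Å (bond order 0.94), C8-O1 at 2.27 Å (0.04).

From the point at 96% of that stretch the energy has 25.2 kcal/mol yet to fall to the minimum at the product end of the path. The step has a reaction energy of -8.6 kcal/mol between the minima at the two ends of the path, in electronic energy at B3LYP-D3(BJ)/def2-SVP in the gas phase.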